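In `[CH:8]#[N+:7][S-:9].C[C:6](C)=[N:1]CC#N>>C[C:6]1(C)[S:9][N:7]=[CH:8][N:1]1CC#N`, one hydrogen sits on C8 of the nitrile sulfide, two methyl groups sit on C6 of the imine, and a cyanomethyl group sits on N1 of the imine.

The step drawn here, read from left to right, is a 1,3-dipolar cycloaddition of a nitrile sulfide to an imine.

What does each molecule bring to the left side? The nitrile sulfide `[CH:8]#[N+:7][S-:9]` is a chain of three heavy atoms, with C8 triply bonded to N7, a formal positive charge on N7 and a formal negative charge on S9. The imine `C[C:6](C)=[N:1]CC#N` is neutral and has its double bond between C6 and N1.

Which bonds are new on the right? C8-N1 forms, joining the carbon end of the chain to the imine nitrogen. S9-C6 forms, joining the sulfur end of the chain to the imine carbon.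

Which bonds are gone? Each of the two multiple bonds loses one bond order as drawn, and no pair of atoms comes apart. N1-C6 drops to a single bond. C8-N7, triple on the left, is drawn double on the right.

What stands on the right? The product `C[C:6]1(C)[S:9][N:7]=[CH:8][N:1]1CC#N` is one neutral molecule, a five-membered ring of one sulfur, two nitrogen and two carbon atoms. C6 is now a saturated carbon with four non-hydrogen neighbours, and N1 has three carbon neighbours.

Throughout this class two molecules become one; the two reaction energies told here are taken between the separate, relaxed molecules of the two sides, as the product side's energy less the reactant side's; the level is B3LYP-D3(BJ)/def2-SVP in the gas phase, for geometries and harmonic frequencies too.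

A correction of +4.7 kcal/mol leads from this step's reaction energy of -43.4 kcal/mol in electronic energy to -38.7 kcal/mol with zero-point energy.

Zero-point energy is what vibrations hold even at absolute zero; where two molecules join, part of their translation and rotation turns into new vibrations, which add to the product side's zero-point energy.

Across all classes, over 22,029 computed steps in which two molecules become one (none larger than 28 non-hydrogen atoms), the median of the corrections is +4.5 kcal/mol and four in five fall between +3.4 kcal/mol and +5.6 kcal/mol; for a step whose class is not counted, that gives: electronic reaction energy plus 4.5 kcal/mol, margin 1.1 kcal/mol. That margin comes from the classes counted, most of them cycloadditions, and holds less often outside them.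

The 69 steps counted for this class have their median correction at +3.9 kcal/mol, and four in five of the corrections lie between +3.4 kcal/mol and +4.7 kcal/mol; this step lies at the upper end of that range.

The finer rule puts the reaction energy with zero-point energy of a further step of the class at its electronic reaction energy plus 3.9 kcal/mol, margin 0.8 kcal/mol, that range's farthest reach from its median; the two margins come from how far the corrections scatter; the error of the level itself is in neither.

On this step the coarser rule gives -38.9 kcal/mol against -38.7 kcal/mol computed: 0.2 kcal/mol apart, inside the coarser rule's margin of 1.1 kcal/mol.

With the class's median instead, -43.4 kcal/mol plus 3.9 kcal/mol makes -39.5 kcal/mol, 0.8 kcal/mol away from the computed -38.7 kcal/mol, inside the class's margin of 0.8 kcal/mol; of the two the rule by the count of molecules lands nearer.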